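The groups beside the moving bond set the problem, and the drawing carries them all: `c12[c:9]([c:8]([cH:3]n1C(C)=O)-[c:6]1[c:2]([CH3:5])n([nH][c:4]1=[O:1])S(c1ccc(OC)cc1)(=O)=O)[cH:7]ccc2`

The moving part is C8-C6, the single link between two five-membered rings, an indole ring on the C8 side and a pyrazolone ring on the C6 side. The step is a turn around the bond between two aromatic rings, by way of the flat form. Next to the axis, C3 bears a hydrogen, C9 belongs to a fused ring, C4 bears a carbonyl oxygen and C2 bears a methyl group. Going through the plane brings C9 past C4 and C3 past C2. Behind the structures and energies stands OrbMol v2 (a neural network potential).

The forecaster began from the two five-membered rings, whose outward bonds splay, and reasoned that the groups flanking the link sat farther apart than on two six-membered rings, which softened every contact in the flat form. It took the form with H7 pointing at O1 and H3 pointing at the methyl group as the kinder of the two flat arrangements, since the benzo edge met the small oxygen, perhaps with a weak attractive hydrogen contact, while the lone hydrogen H3 met the methyl group. The opposite flat form, it judged, pressed H7 into the methyl group at far greater cost. It counted a further gain from conjugation, with the electron-rich indole double bond pushing toward the pyrazolone carbonyl (a mistake, as the indole is conjugated with the C6-C2 double bond and only cross-conjugated with the carbonyl) and partly repaying the strain near the plane. The remaining cost lay in the squeeze of H3 against the methyl group and the tight H7 to O1 distance, which pointed to a modest barrier. The minimum it took for a compromise, moderately out of plane, with the remote acetyl and sulfonyl groups only tuning the electronics.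

The calculation answers this forecast in turn. The angle between the two ring planes reads 2° at the transition state, against about 45° at the start and about 45° at the end. The guess of 38° for the twist at the start was about 7° too narrow. At the transition state the dihedral angle C9-C8-C6-C2 comes to 178°. At the transition state, where C9 meets C4, H7···O1 is down to 2.06 Å. Where C3 passes C2, the nearest approach is H3···H5 at 2.10 Å. The angle C3-C8-C6 goes from 127° through 124° at the saddle point to 125°. The potential was fitted to ωB97M-V in def2-TZVPD. C8-C6 is 1.46 Å at the start, 1.47 Å at the saddle point and 1.46 Å at the end. Counting starts at the first minimum, with gas-phase electronic energy. The passage carries a barrier of 3.9 kcal/mol. The path was traced from one starting conformer. For the barrier the guess came to 3.2 kcal/mol, 0.7 kcal/mol too low. The end minus the start comes to 0.1 kcal/mol, and the two count as level. The passage with C9 facing C2 was not computed.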